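Look at what sits on the reacting atoms in `[CH2:1]=[O+:7][O-:6].c1ccc(S[CH:9]=[CH2:5])cc1>>c1ccc(S[C@@H:9]2[CH2:1][O:7][O:6][CH2:5]2)cc1`. C9 carries the phenylthio group: a sulfur joins it directly to a benzene ring. Its alkene partner C5 carries two hydrogens and no other group. On the other molecule, C1 is a methylene end, double-bonded to the middle oxygen O7, which has a formal plus charge. O7 is bonded in turn to the end oxygen O6, which has a formal minus charge. The step drawn here, read from left to right, is a 1,3-dipolar cycloaddition of a carbonyl oxide to an alkene.

The drawing settles the connections. Two bonds form: C1-C9 and O6-C5. That puts the carbon with the phenylthio group next to C1, and C5 next to O6. C1-O7 drops to a single bond, and C9-C5 drops to a single bond. O7 and O6 stay joined to each other. The benzene ring stays untouched in the drawing, and so does the link from sulfur to C9. The product is a five-membered ring with two neighbouring oxygens in it and no formal charges. The ring atoms are C1, O7, O6, C5 and C9, in that order. The phenylthio group stays on C9, now a ring carbon. The transition state is endo on this path.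

The drawing leaves open how high the climb is and where on the path the saddle point sits. Now the calculation. What follows is electronic energy at B3LYP-D3(BJ)/def2-SVP in the gas phase wherever nothing else is named, with each barrier counted from the complex of the two partners. For the bonds, bond orders are Wiberg bond orders in the IAO basis.

Watch the gaps between C1 and C9 and between O6 and C5. At 24% of the stretch of the path in which the bonds change the electronic energy at B3LYP-D3(BJ)/def2-SVP in the gas phase is 3.0 kcal/mol above the complex of the two partners, with C1-C9 at 2.47 Å (bond order 0.18), O6-C5 at 2.42 Å (0.17).

Where does the transition state lie? The transition state lies at 31% of the stretch of the path in which the bonds change.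

How high is that saddle point? The calculation gives a barrier in electronic energy above the complex of the two partners at B3LYP-D3(BJ)/def2-SVP in the gas phase that comes to 3.2 kcal/mol. Beside it stands a barrier in electronic energy above the complex of the two partners at ωB97M-V/def2-TZVP//B3LYP-D3(BJ)/def2-SVP in the gas phase that comes to 4.6 kcal/mol.

How far have C1-C9 and O6-C5 come at the transition state? The two forming bonds have made 22% of their change in bond order at the transition state, on average: by that measure (under 40% early, over 60% late) it is early; where it lies on the way, in per cent of the stretch, is another measure. The path has a single stage.

Look again at C1 and C9, and at O6 and C5. At 76% of the stretch of the path in which the bonds change the electronic energy at B3LYP-D3(BJ)/def2-SVP in the gas phase is 21.7 kcal/mol below the complex of the two partners, with C1-C9 at 1.80 Å (bond order 0.82), O6-C5 at 1.89 Å (0.73). The point at 76% of that stretch is not the path's end: its energy stands 35.2 kcal/mol above the minimum at the product end of the path. The step comes out with a reaction energy in electronic energy between the minima at the two ends of the path at B3LYP-D3(BJ)/def2-SVP in the gas phase that comes to -56.9 kcal/mol.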